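In `CCC(=O)[C:3]1=[C:6](OC)[CH2:2][S:7](=O)(=O)[CH2:8]1>>CCC(=O)[C:3]([C:6](OC)=[CH2:2])=[CH2:8].O=[S:7]=O`, C3 carries a propanoyl group, attached through its carbonyl carbon, and C6 carries a methoxy group, attached through oxygen; a double bond joins these two carbons. The carbonyl group of the propanoyl chain stands directly next to C3, and an ethyl group completes the chain on its other side. C2 and C8 are methylene carbons that bear only hydrogen besides their ring bonds: C2 is bonded to C6, C8 is bonded to C3, and both are bonded to S7, the sulfur of a sulfonyl group with two oxygen atoms. The reactant is a single molecule built on a five-membered ring of four carbon atoms and one sulfur atom. The ring opens at sulfur: C2-S7 breaks and C8-S7 breaks, and S7 leaves with its two oxygen atoms as sulfur dioxide. C2-C6 rises to a double bond, C3-C8 rises to a double bond, and C6-C3 drops to a single bond. C2 and C8 are now the two methylene ends of an open-chain diene. As drawn, this reaction is a cheletropic loss of sulfur dioxide from a 3-sulfolene to a diene; a card (a summary in numbers, counted over reactions of one class) of that class is counted over 34 such reactions that we have computed ourselves; all of them start from a 3,4-disubstituted 3-sulfolene with a chloro, methoxy, methoxycarbonyl or trifluoromethyl group on a double-bond carbon of the ring; in all they have 9 to 13 non-hydrogen atoms. From member to member of the card the group on the other double-bond carbon changes. A barrier counts from the minimum at the reactant end of the path; all energies are electronic, at ωB97M-V/def2-TZVP//B3LYP-D3(BJ)/def2-SVP in the gas phase. On the card the middle eight tenths of the barriers run from 30.8 kcal/mol to 35.3 kcal/mol, around a median of 33.9 kcal/mol. For a member left out, the estimate by the others' median lies 1.7 kcal/mol from its calculated barrier on the mean; it comes within two kcal/mol for 68% of the members. The card's estimate for this reaction, made without it, comes to 34.0 kcal/mol. 31.9 kcal/mol is the barrier from this reaction's own calculation. The range of eight in ten of the card's barriers has this one inside it. By 2.1 kcal/mol the estimate is too high: a miss about as large as the card's mean error, 1.7 kcal/mol. Of the two breaking bonds the card counts, in each reaction, the shorter and the longer; at the saddle point, the shorter breaking bond (C2-S7 here) spans 2.07 Å to 2.23 Å over the card's middle eight tenths, is estimated at 2.20 Å and calculated at 2.10 Å; the longer breaking bond (C8-S7 here) spans 2.36 Å to 2.42 Å over the card's middle eight tenths, is estimated at 2.40 Å and calculated at 2.38 Å.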